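We begin at the reactant end of the path, where every bond of the ring stands as drawn. Here is the whole step on the board, with the reacting atoms labelled: `O=[C:2]1[CH:3]=[C:1](c2ccco2)[C@@H:4]1Cl>>O=[C:2]=[CH:3]/[C:1](c1ccco1)=[CH:4]\Cl`.

Let us read the left side slowly. We count four ring atoms, in the sequence C2, C3, C1, C4, and back to C2. C2 carries the carbonyl oxygen. C3 bears one hydrogen and is joined to C1 by the one carbon-carbon double bond of the ring. C1 carries a furan ring, attached through a carbon next to the furan oxygen. C4 bears a chlorine and a hydrogen, and it is the one stereocentre drawn. It closes the ring through its bonds to C1 and C2.

Now the right side. The ring is gone, and we have an open chain. The same four atoms stay linked as C2, C3, C1, C4. C2 keeps its oxygen, the furan ring stays on C1, and the chlorine stays on C4.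

Let us go through the changes one bond at a time. C2-C4 breaks. C2-C3 rises to a double bond. C1-C4 rises to a double bond. C3-C1 drops to a single bond. That is one bond broken and no new bond between atoms that were apart, with three bonds changing their order. The bonds of the furan ring appear nowhere on our list.

As drawn, from left to right, this step is an electrocyclic ring opening of a cyclobutenone to a vinylketene.

What do we want to know from here? What happens to C2-C4 along the way? Where on the path does the transition state lie? How high is it? Does the path run in a single stage or in several?

Before we write anything on the board, we agree on terms. For the energies, unless something else is named, an energy here is an electronic energy at B3LYP-D3(BJ)/def2-SVP in the gas phase, and a barrier is counted from the minimum at the reactant end of the path. For the bonds, the bond orders are of Wiberg's kind, in the IAO basis and the charges are IAO charges.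

Our eyes go to C2-C4, the ring bond between the carbonyl carbon and the chlorine-bearing carbon. At 5% of the stretch of the path in which the bonds change the electronic energy at B3LYP-D3(BJ)/def2-SVP in the gas phase is 12.8 kcal/mol above the minimum at the reactant end of the path, with C2-C4 at 1.70 Å (bond order 0.83).

We stay with that same ring bond and move on along the stretch, keeping the energy beside it. At 50% of that stretch the energy is 31.0 kcal/mol, with C2-C4 at 2.11 Å (bond order 0.45). The point at 50% of that stretch is not the path's end: its energy stands 33.5 kcal/mol above the minimum at the product end of the path. The step has a reaction energy in electronic energy between the minima at the two ends of the path at B3LYP-D3(BJ)/def2-SVP in the gas phase that comes to -2.5 kcal/mol.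

Where, then, does the transition state lie? The transition state comes at 56% of the stretch of the path in which the bonds change. Judged by how far the bond changes have come, the transition state is late.

And where on that stretch does the breaking ring bond reach the middle of its change? C2-C4 is half changed at 49% of the stretch of the path in which the bonds change.

How high is the top of the path? The climb to the transition state comes out as a barrier of 31.4 kcal/mol in electronic energy above the minimum at the reactant end of the path at B3LYP-D3(BJ)/def2-SVP in the gas phase. Beside it stands a barrier of 34.1 kcal/mol in electronic energy above the minimum at the reactant end of the path at ωB97M-V/def2-TZVP//B3LYP-D3(BJ)/def2-SVP in the gas phase.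

Does the profile break into separate stages? The path has a single stage.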